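Consider what sits on the atoms that react. In the sulfine `O=C([C:2](=[S+:3][O-:8])C(=O)C(F)(F)F)C(F)(F)F`, C2 carries two carbonyl groups, each of which ends in a trifluoromethyl group, and C2 is drawn double-bonded to S3. S3 bears a formal positive charge and carries nothing besides C2 and O8, and O8 bears a formal negative charge. The alkyne `N#C[C:1]#[C:9]C#N` is symmetrical as drawn: C1 and C9 are joined by a triple bond, and each of them carries one cyano group. Neither molecule holds a hydrogen atom.

The reaction as drawn is `O=C(C(F)(F)F)[C:2](C(=O)C(F)(F)F)=[S+:3][O-:8].N#C[C:1]#[C:9]C#N>>N#C[C:1]1=[C:9](C#N)[O:8][S:3][C:2]1(C(=O)C(F)(F)F)C(=O)C(F)(F)F`. As drawn, from left to right, this step is a 1,3-dipolar cycloaddition of a sulfine (a thiocarbonyl oxide) to an alkyne.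

Reading the two sides against each other, two bonds form: C2-C1 and O8-C9. On the same reading, C2-S3 drops to a single bond, and C1-C9 drops to a double bond. The product `N#C[C:9]1=[C:1](C#N)[C:2](C(=O)C(F)(F)F)(C(=O)C(F)(F)F)[S:3][O:8]1` holds a ring of five atoms, in which sulfur is bonded to oxygen and to the carbon that carries both carbonyl groups. In that product C2 has four single bonds: to S3, to C1 and to the two carbonyl carbons. C1 and C9 each keep their cyano group, O8 is bonded to S3 and C9, and no formal charge remains on S3 or O8 as drawn.

Two conventions are needed to follow the path. Unless the sentence names something else, read every energy as electronic energy at B3LYP-D3(BJ)/def2-SVP in the gas phase and every barrier as measured from the complex of the two partners. The bond orders are of Wiberg's kind, in the IAO basis.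

The pairs to look at are C2 with C1 and O8 with C9. 3% into the stretch of the path in which the bonds change, the electronic energy at B3LYP-D3(BJ)/def2-SVP in the gas phase stands at 13.3 kcal/mol above the complex of the two partners; C2-C1 is 2.70 Å long (bond order 0.05), O8-C9 is 2.40 Å long (0.08).

Where on the path does the transition state lie? The transition state comes at 39% of the stretch of the path in which the bonds change. How high does it stand? The calculation gives a barrier of 22.8 kcal/mol at B3LYP-D3(BJ)/def2-SVP in the gas phase, in electronic energy, above the complex of the two partners. Beside it the computed profile carries a barrier of 29.1 kcal/mol at ωB97M-V/def2-TZVP//B3LYP-D3(BJ)/def2-SVP in the gas phase, in electronic energy, above the complex of the two partners. Does this transition state count as early or late? Early or late is judged here by the bond orders: on average the two forming bonds have come 32% of their way at the transition state (early under 40%, late over 60%), which makes it early; the place on the way, in per cent of the stretch, is a second measure. The path has a single stage.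

Look once more at C2 with C1 and at O8 with C9. 51% into the stretch of the path in which the bonds change, the electronic energy at B3LYP-D3(BJ)/def2-SVP in the gas phase stands at 19.5 kcal/mol above the complex of the two partners; C2-C1 is 2.21 Å long (bond order 0.43), O8-C9 is 1.76 Å long (0.63).

The point at 51% of that stretch is not the path's end: its energy stands 68.9 kcal/mol above the minimum at the product end of the path. The calculation assigns the step a -49.4 kcal/mol reaction energy at B3LYP-D3(BJ)/def2-SVP in the gas phase, in electronic energy, between the minima at the two ends of the path. Oxidised sulfur needs a larger basis than def2-SVP. With the geometries unchanged, a better level, ωB97M-V/def2-TZVP, gives this step a reaction energy of -46.9 kcal/mol.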